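What does the transfer in `C[N:8]=[CH2:4].C[C:2](C#N)([NH2:6])[CH3:1]>>C[C:2](C#N)=[CH2:1].C[N:8]([CH3:4])[NH2:6]` cost, and what does its transition state look like?

The forecaster saw the structures, the bonds that change, the level and the medium, and no number of the calculation. The structures can be read directly. Partner A is `C[C:2]([CH3:1])([NH2:6])C#N`, which bears C1, C2, H1 and N6, and partner B is `[CH2:4]=[N:8]C`, which bears C4 and N8. In partner A, C2 carries N6, the cyano group and two methyl groups, and one of these methyl groups is C1 with its hydrogen H1. In partner B, C4 is doubly bonded to N8, and N8 carries a methyl group. Two bonds form, C4-H1 and N8-N6, and two break, H1-C1 and N6-C2. C2-C1 rises to a double bond and C4-N8 drops to a single bond. The reacting atoms C4, H1, C1, C2, N6 and N8 make up a ring of six atoms at the transition state.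

The forecaster reasoned that the cyano group would be the only real help. It expected that group to stabilize the developing double bond and to ease the stretching of the bond from C2 to N6. The forecaster judged the nitrogen-nitrogen bond to be electronically awkward, since N8 should be a poor electrophile. It also expected the new bond to be weak. The hydrogen would have to leave an unactivated carbon, and the forecaster reasoned that this would add to the cost. From these costs the forecaster inferred a barrier typical of thermal retro-ene processes without strong polarization. The forecaster assumed that the hydrogen shift and the nitrogen shift would run in one cyclic transition state. It concluded that this transition state should be central. The forecaster pictured H1 roughly midway between C1 and C4, and it expected H1 to sit slightly closer to C1. Both partial bonds to H1 were expected to be stretched beyond a normal carbon-hydrogen bond.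

The calculation can now be taken around the ring. The path runs in one stage. For the bond that breaks at C1, the optimised structures have H1-C1 measuring 1.10 Å at the reactant end of the path and H1-C1 measuring 1.32 Å at the transition state. The forecast of 1.34 Å for H1-C1 is 0.02 Å longer than the calculated value and counts as a hit. On the receiving side, the computed path has C4-H1 measuring 1.10 Å at the product end of the path and C4-H1 measuring 1.55 Å at the transition state. The forecast of 1.38 Å for C4-H1 is 0.17 Å shorter than the calculated value. The nitrogen that moves has two bonds of its own to follow. Its old bond to carbon shows N6-C2 measuring 1.47 Å at the reactant end of the path and N6-C2 measuring 1.63 Å at the transition state. Its new partner stands at N8-N6 measuring 1.45 Å, next to N8-N6 measuring 1.42 Å at the product end of the path.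

Lengths place the atoms. Charges are IAO charges and bond orders are Wiberg bond orders in the IAO basis, at B3LYP-D3(BJ)/def2-SVP. With these in hand, the next question is how far each bond has come. H1-C1 has covered 41% of the way to its product bond order at the transition state, and C4-H1 has covered 40% of the way to its product bond order. Along the path H1-C1 and C4-H1 change together. N8-N6 has covered 93% of the way to its product bond order at the transition state, while N6-C2 has covered 24% of the way to its product bond order. Along the path N6-C2 lags behind N8-N6. The two bonds that only change their order show a bond order of 1.07 for C2-C1 at the transition state and a bond order of 1.00 for C4-N8. The four forming and breaking bonds have made 50% of their change in bond order on average. The blind forecast that the transition state would be central holds: this is a central transition state.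

The next question is how charge is shared between the partners. Partner A has given up 0.40 e of charge at the transition state, and partner B has taken up 0.40 e of charge at the transition state. At the nitrogen that moves, the calculation places -0.54 e on N6 at the reactant end of the path and -0.12 e on N6 at the transition state. The carbon of partner B carries -0.11 e on C4 at the reactant end of the path and -0.52 e on C4 at the transition state. The frontier orbitals of the two molecules stand at the HOMO of partner A at -7.1 eV at B3LYP-D3(BJ)/def2-SVP and the LUMO of partner B at -0.3 eV at B3LYP-D3(BJ)/def2-SVP. Across the pair, the gap from the HOMO of partner A to the LUMO of partner B at B3LYP-D3(BJ)/def2-SVP, 6.9 eV, is smaller than the gap from the HOMO of partner B to the LUMO of partner A at B3LYP-D3(BJ)/def2-SVP, 7.5 eV.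

What remains is the energy. Energies are given in electronic energy at ωB97M-V/def2-TZVP//B3LYP-D3(BJ)/def2-SVP in the gas phase, unless something else is named, and a barrier is counted from the complex of the two partners. The step as a whole carries a reaction energy in electronic energy between the minima at the two ends of the path at ωB97M-V/def2-TZVP//B3LYP-D3(BJ)/def2-SVP in the gas phase that comes to 20.1 kcal/mol. Split by partner, the climb looks like this in the calculation: the 28.5 kcal/mol of electronic energy to distort partner A, the 74.9 kcal/mol of electronic energy to distort partner B and the electronic interaction energy of -12.4 kcal/mol between them add up to the barrier of 91.0 kcal/mol in electronic energy above the separated molecules at B3LYP-D3(BJ)/def2-SVP in the gas phase. The height asked for in the question is a barrier in electronic energy above the complex of the two partners at ωB97M-V/def2-TZVP//B3LYP-D3(BJ)/def2-SVP in the gas phase that comes to 99.7 kcal/mol. The blind forecast of 46.0 kcal/mol for the barrier in electronic energy above the complex of the two partners at ωB97M-V/def2-TZVP//B3LYP-D3(BJ)/def2-SVP in the gas phase lies 53.7 kcal/mol under the calculated value.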